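Which bonds have to be made and broken in `Fc1cccc([C@@H:7]([C:5]#[CH:2])[O:1][CH:3]=[CH2:9])c1>>Fc1cccc([CH:7]=[C:5]=[CH:2][CH2:9][CH:3]=[O:1])c1`? C9-C2 has to form and O1-C7 has to break. The step drawn here, read from left to right, is a propargyl Claisen-type [3,3]-sigmatropic rearrangement to an allene.

What is the reactant? You have an ether in which O1 links C7 to C3, so take its two arms in turn. On one side of O1 stands a vinyl group: C3 carries one hydrogen and is double-bonded to C9, a methylene end. On the other side stands C7, a stereocentre as drawn. It carries one hydrogen, a phenyl ring with fluorine meta to the point of attachment, and the alkyne carbon C5. C5 is triple-bonded to C2, the terminal carbon, which carries one hydrogen. So C9 and C2, the two atoms that have to join, are the ends of the two arms.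

What else has to change? Four bonds change their order. C3-O1 rises to a double bond and C9-C3 drops to a single bond. On the other arm, C7-C5 rises to a double bond and C5-C2 drops to a double bond. Now trace the atoms from the bond that breaks round to the bond that forms: at the saddle point the reacting atoms form a ring of six atoms, O1, C3, C9, C2, C5 and C7.

And what is new in the product `[O:1]=[CH:3][CH2:9][CH:2]=[C:5]=[CH:7]c1cccc(F)c1`? C3 is now an aldehyde carbon, with O1 bonded to it alone. C9 is a methylene group joining C3 to C2. C2, C5 and C7 make up the allene, with C5 at its centre; C2 bears one hydrogen and C9, and C7 bears one hydrogen and the fluorinated ring.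

Barriers from the reactant at its lowest located minimum, in electronic energy, in the gas phase, on geometries optimised at B3LYP-D3(BJ)/def2-SVP. The barrier of this step: 31.4 kcal/mol at M06-2X/def2-TZVP; 30.4 kcal/mol at ωB97M-V/def2-TZVP; the move, -1.0 kcal/mol. Over 112 steps of the class, computed alike, that change has a median of -1.2 kcal/mol; its middle eight tenths run from -1.8 kcal/mol to -0.9 kcal/mol: this step lies inside that span. The barrier at M06-2X/def2-TZVP with the class's median added came within 0.6 kcal/mol of the barrier at ωB97M-V/def2-TZVP in eight of ten or more of these steps: allow for as much on a next step of the class. For this step the sum is 30.2 kcal/mol and the barrier at ωB97M-V/def2-TZVP 30.4 kcal/mol: 0.2 kcal/mol apart, within the allowance; without the median added the miss is 1.0 kcal/mol; this step is one of the 112 steps counted.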